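Start with the groups on the reacting atoms in `CO[CH:2]=[C:7]=O.CC(C)[CH:1]=[C:4]=O>>CO[C@@H:2]1[C:7](=O)[C@H:1](C(C)C)[C:4]1=O`: a methoxy group stands on C2, an isopropyl group stands on C1, and each of these two carbons also carries one hydrogen. The step drawn here, read from left to right, is a [2+2] cycloaddition of two ketenes to a cyclobutane-1,3-dione.

What are the two molecules? The left-hand one, `CO[CH:2]=[C:7]=O`, is methoxyketene. Its cumulated double bonds run from C2 through C7 to a terminal oxygen, and C7 bears only that oxygen and C2. The right-hand one, `CC(C)[CH:1]=[C:4]=O`, is isopropylketene, built the same way: C1 is doubly bonded to C4, and C4 is doubly bonded to its oxygen. Next to C1 you find the branching carbon of the isopropyl group, which carries two methyl groups. Next to C2 you find the methoxy oxygen, which carries one methyl group.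

Which atoms join? Read the pairing off the labels. C2, the methoxy-bearing carbon of methoxyketene, bonds to C4, the carbonyl carbon of isopropylketene: C2-C4 forms. C7, the carbonyl carbon of methoxyketene, bonds to C1, the isopropyl-bearing carbon of isopropylketene: C7-C1 forms. No bond breaks. C2-C7 drops to a single bond, and so does C1-C4.

What is new in `CO[C@@H:2]1[C:7](=O)[C@H:1](C(C)C)[C:4]1=O`? It has a four-membered carbon ring, in which C7 and C4 are the two carbonyl carbons, with C2 and C1 between them. C2 now bears the methoxy group and a hydrogen, C1 the isopropyl group and a hydrogen, and both are drawn as stereocentres.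

Barriers from the separated molecules, in electronic energy, in the gas phase, on geometries optimised at B3LYP-D3(BJ)/def2-SVP.

The barrier of this step: 15.3 kcal/mol at M06-2X/def2-TZVP; 14.8 kcal/mol at ωB97M-V/def2-TZVP; the move, -0.5 kcal/mol.

Of its class 99 steps are computed alike: for them that move has a median of -0.4 kcal/mol, and eight of ten lie between -1.3 kcal/mol and +0.2 kcal/mol: this step lies inside that span.

Between M06-2X/def2-TZVP and ωB97M-V/def2-TZVP the class's median move is small, -0.4 kcal/mol: on a next step of this class computed alike it is the allowance that counts: 0.9 kcal/mol around the barrier at M06-2X/def2-TZVP with the median added, as in eight of ten or more of these steps.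

On this step itself 15.3 kcal/mol with the median added gives 14.9 kcal/mol, 0.1 kcal/mol from the 14.8 kcal/mol at ωB97M-V/def2-TZVP: within that allowance; without the median added the miss is 0.5 kcal/mol; this step is itself among the 99 steps counted.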